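`CS[C:2](=[S:1])[O:9][CH2:3][CH2:6]C=O>>CS[C:2]([SH:1])=[O:9].O=C[CH:6]=[CH2:3]`

`CS[C:2](=[S:1])[O:9][CH2:3][CH2:6]CC#N>>CS[C:2]([SH:1])=[O:9].N#CC[CH:6]=[CH2:3]`

One class holds both reactions shown: taken from left to right as drawn, either one is a Chugaev elimination.

Same in both reactions: the left-hand side is one molecule, where C2 carries a methylthio group, a double bond to S1 and a single bond to O9; O9 is joined to C3, C3 to C6, and C6 holds H6. The right-hand side is two molecules in both. One is identical for the formyl member and the cyanomethyl member: it contains C2 with its methylthio group, plus O9, S1 and H6. The other contains C3, C6 and the varied group.

Bonds, told once for both: H6-S1 is new on the right-hand side. H6-C6 and C3-O9 are gone. C6-C3 rises to a double bond, O9-C2 rises to a double bond, and C2-S1 drops to a single bond.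

Now the one change. In the formyl member, C6 bears a formyl group, joined through its carbonyl carbon. In the cyanomethyl member, C6 bears a cyanomethyl group, joined through its methylene carbon, which puts the cyano group one carbon off C6. On both sides of each reaction the group stands on C6, an atom whose bonds change.

Lower means further towards the negative; at 1.0 kcal/mol or less apart, two reaction energies are too close to call; the same structures, optimised at B3LYP-D3(BJ)/def2-SVP, are used for both kinds of energy, and the harmonic frequencies come from that level; one definition serves both members: right-hand side less left-hand side, taken between the separate, relaxed molecules of the two sides; the reaction energies compared come from the single level B3LYP-D3(BJ)/def2-SVP, for the gas phase; the conditions behind a free energy are an ideal gas at 1 atm for each molecule, and 298.15 K; both reactions split one molecule into two; the entropy gained with the new free motion enters only the free energy, with a minus sign.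

In electronic energy the reaction energy of the formyl member is 12.6 kcal/mol and that of the cyanomethyl member 16.0 kcal/mol: a difference of 3.4 kcal/mol, and the formyl member lies lower.

The formyl member has a reaction energy of -4.9 kcal/mol in free energy, the cyanomethyl member one of -2.4 kcal/mol; the formyl member's reaction energy is the lower of the two, by 2.5 kcal/mol.

The difference, the cyanomethyl member's reaction energy less the formyl member's, is what a formal exchange would cost or give: the cyanomethyl member's reaction forwards together with the formyl member's backwards.

The shifts from electronic energy to free energy are -17.5 kcal/mol (the formyl member) and -18.4 kcal/mol (the cyanomethyl member); the difference reads +3.4 kcal/mol in electronic energy and +2.5 kcal/mol in free energy and so changes by 0.9 kcal/mol.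

From 141 reactions of this class 124 pairs were formed and counted: the median shift of a reaction energy is 18.4 kcal/mol in size, the median change of a difference 0.6 kcal/mol; eight in ten differences change by 1.0 kcal/mol or less; for the 96 pairs that can be ranked in electronic energy, the ranking in free energy is the same in 85, reversed in none and too close to call in 11; the pairs counted for the class include this pair.

If a further pair from the class is to be judged, estimate the difference in free energy by the one in electronic energy; eight times out of ten the two lie within 1.0 kcal/mol; the ranking is kept in 85 of 96 ranked pairs; one reaction energy alone shifts by 18.4 kcal/mol in the median, at least double the 0.6 kcal/mol of a difference; agreement between the two settings is counted; the accuracy of the harmonic treatment is a separate matter.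

Carried over unchanged, this pair's difference would be off by 0.9 kcal/mol, within the 1.0 kcal/mol allowed; and the formyl member keeps the lower reaction energy from electronic energy to free energy.

How often such an estimate holds was counted on some computed cases of the class; for further cases it may hold less often.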